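`CO[C@H:7]([CH:4]=[CH2:3])[CH2:6][C:1](OC)=[CH2:2]`

Let us start with what the board shows. C7 carries a methoxy group and a vinyl arm made of C4 and C3, and it is joined to the methylene carbon C6. C6 leads on to C1, which carries a second methoxy group and the terminal methylene carbon C2. We write the step as drawn: `CO[C@H:7]([CH:4]=[CH2:3])[CH2:6][C:1](OC)=[CH2:2]>>CO/[CH:7]=[CH:4]\[CH2:3][CH2:2][C:1](OC)=[CH2:6]`.

As drawn, from left to right, this step is a Cope rearrangement.

We read the changes off the two sides. C3-C2 forms and C7-C6 breaks. C4-C7 rises to a double bond, and so does C6-C1, while C3-C4 and C1-C2 each drop to a single bond. At the transition state the reacting atoms form a ring of six atoms, in a boat shape.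

What height should we look for? The forecaster reasoned that the oxygen lone pair of the methoxy group on C7 would ease the breaking of C7-C6. It also expected the methoxy group on C1 to stabilise the delocalised ring somewhat. The forecaster judged that the boat geometry would cost energy against these effects. The forecaster concluded that the two methoxy groups should pull the barrier below that of a parent-like diene.

And where should the step end? The forecaster reasoned that moving the oxygen from a saturated carbon onto an alkene carbon should release energy. It thought that trading a terminal alkene for an internal one should release energy too. The step was expected to be clearly downhill, with the cis enol ether costing a little.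

Now we need a convention for the energies on this board: unless the sentence names something else, read every energy as electronic energy at ωB97M-V/def2-TZVP on geometries from B3LYP-D3(BJ)/def2-SVP in the gas phase and every barrier as measured from the reactant at its lowest located minimum.

For the saddle point we are drawing, the calculation gives a barrier that comes to 47.3 kcal/mol above the reactant at its lowest located minimum, in electronic energy at ωB97M-V/def2-TZVP//B3LYP-D3(BJ)/def2-SVP in the gas phase. On the height of the step, the blind forecast of 33.0 kcal/mol for the barrier in electronic energy above the reactant at its lowest located minimum at ωB97M-V/def2-TZVP//B3LYP-D3(BJ)/def2-SVP in the gas phase came out 14.3 kcal/mol too low.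

The path begins at a minimum of its own, and that gives us a second place to start the count. The same saddle point then has a barrier that comes to 44.7 kcal/mol above the minimum at the reactant end of the path, in electronic energy at ωB97M-V/def2-TZVP//B3LYP-D3(BJ)/def2-SVP in the gas phase.

Next we keep the structures fixed and change the method. Level after level on the same structures (the saddle point and the minima on both sides, from B3LYP-D3(BJ)/def2-SVP), the barrier in electronic energy above the reactant at its lowest located minimum in the gas phase reads 39.6 kcal/mol at B3LYP-D3(BJ)/def2-SVP, 43.5 kcal/mol at B3LYP/6-31G(d), 40.1 kcal/mol at B3LYP-D3(BJ)/6-31G(d), 47.2 kcal/mol at ωB97X-D/6-311+G(d,p) and 47.3 kcal/mol at ωB97M-V/def2-TZVP. Taking the shifts one at a time, in electronic energy in the gas phase, the change from B3LYP-D3(BJ)/def2-SVP to B3LYP/6-31G(d)//B3LYP-D3(BJ)/def2-SVP raises the barrier, counted from the reactant at its lowest located minimum, by 3.9 kcal/mol. Adding the dispersion term to that small basis, in electronic energy in the gas phase, the change from B3LYP-D3(BJ)/def2-SVP to B3LYP-D3(BJ)/6-31G(d)//B3LYP-D3(BJ)/def2-SVP moves the barrier, counted from the reactant at its lowest located minimum, by 0.5 kcal/mol: the two values count as about the same. Our third comparison is this one: in electronic energy in the gas phase, the change from B3LYP-D3(BJ)/def2-SVP to ωB97X-D/6-311+G(d,p)//B3LYP-D3(BJ)/def2-SVP raises the barrier, counted from the reactant at its lowest located minimum, by 7.6 kcal/mol.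

Last on the board come the solvent shifts. The barrier, counted from the reactant at its lowest located minimum, moves by 0.2 kcal/mol on the way from the gas phase into a conductor-like polarizable continuum model of toluene, at B3LYP-D3(BJ)/def2-SVP, in electronic energy: the two values count as about the same. Beside it we write that the barrier, counted from the reactant at its lowest located minimum, moves by 0.3 kcal/mol on the way from the gas phase into the SMD (solvation model based on density) continuum model of toluene, at B3LYP-D3(BJ)/def2-SVP, in electronic energy: the two values count as about the same. The barrier, counted from the reactant at its lowest located minimum, moves by 0.4 kcal/mol on the way from the gas phase into a conductor-like polarizable continuum model of acetonitrile, at B3LYP-D3(BJ)/def2-SVP, in electronic energy: the two values count as about the same. The second model gives a companion entry: the barrier, counted from the reactant at its lowest located minimum, moves by 0.6 kcal/mol on the way from the gas phase into the SMD (solvation model based on density) continuum model of acetonitrile, at B3LYP-D3(BJ)/def2-SVP, in electronic energy: the two values count as about the same.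

Where does the step lead? The step has a reaction energy of -1.6 kcal/mol between the reactant and the product, each at its lowest located minimum, in electronic energy at ωB97M-V/def2-TZVP//B3LYP-D3(BJ)/def2-SVP in the gas phase. The blind forecast of -6.0 kcal/mol for the reaction energy in electronic energy between the reactant and the product, each at its lowest located minimum at ωB97M-V/def2-TZVP//B3LYP-D3(BJ)/def2-SVP in the gas phase came out 4.4 kcal/mol too low. The path has a reaction energy of 1.9 kcal/mol between the minima at the two ends of the path, in electronic energy at ωB97M-V/def2-TZVP//B3LYP-D3(BJ)/def2-SVP in the gas phase. The geometry's own method gives a reaction energy of 1.1 kcal/mol between the minima at the two ends of the path, in electronic energy at B3LYP-D3(BJ)/def2-SVP in the gas phase.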